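How high is the barrier of this step, and how does its number depend on where the count starts and on the level of theory?

In `CC/[CH:8]=[N+:4](/C)[O-:2]`, C8 bears an ethyl group and a hydrogen and is double-bonded to N4, which bears a methyl group and O2. N4 carries the formal positive charge and O2 the formal negative one. In `FC(F)(F)C(F)(F)[CH:5]=[CH2:3]`, C5 bears the pentafluoroethyl group and a hydrogen and is double-bonded to the methylene end, C3. Drawn as one equation, the step is `CC/[CH:8]=[N+:4](/C)[O-:2].FC(F)(F)C(F)(F)[CH:5]=[CH2:3]>>CC[C@H:8]1[N:4](C)[O:2][CH2:3][C@H:5]1C(F)(F)C(F)(F)F`. Two bonds form, C8-C5 and O2-C3, and a ring of five atoms closes. C8-N4 and C5-C3 each drop to a single bond. As drawn, from left to right, this step is a 1,3-dipolar cycloaddition of a nitrone to an alkene.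

The forecaster reasoned that the pentafluoroethyl group would trim the barrier through induction. The forecaster thought that a group without a pi system would give no large acceleration. The forecaster judged the nitrone to be a typical unactivated dipole. The group at C5 was expected to add some of the barrier back. The forecaster reasoned that trading pi bonding for two sigma bonds would release energy, and it expected the new ring and the fluoroalkyl group to offset part of that release.

For the calculated numbers, here the level is ωB97M-V/def2-TZVP//B3LYP-D3(BJ)/def2-SVP in the gas phase, energies are told in electronic energy and a barrier is measured from the separated molecules, save where something else is named. The exo transition state has an 11.7 kcal/mol barrier in electronic energy above the separated molecules at ωB97M-V/def2-TZVP//B3LYP-D3(BJ)/def2-SVP in the gas phase. Concerning this climb, the blind forecast of 14.0 kcal/mol for the barrier in electronic energy above the separated molecules at ωB97M-V/def2-TZVP//B3LYP-D3(BJ)/def2-SVP in the gas phase came out 2.3 kcal/mol too high.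

The separated molecules are one starting point, and the complex of the partners is another. The same saddle point has a 17.5 kcal/mol barrier in electronic energy above the complex of the two partners at ωB97M-V/def2-TZVP//B3LYP-D3(BJ)/def2-SVP in the gas phase. Counted from the complex of the two partners the barrier in electronic energy at B3LYP-D3(BJ)/def2-SVP in the gas phase is 8.6 kcal/mol higher than counted from the separated molecules. The depth of the complex is no sharp number here: in a double-zeta basis close partners borrow each other's basis functions, and that lowers both the complex and the transition state by a few kcal/mol against the separated molecules.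

The structures now stay fixed while the method changes. Level after level on the same structures (the saddle point and the minima on both sides, from B3LYP-D3(BJ)/def2-SVP), the barrier in electronic energy above the separated molecules in the gas phase reads 5.5 kcal/mol at B3LYP-D3(BJ)/def2-SVP, 14.0 kcal/mol at B3LYP/6-31G(d), 5.2 kcal/mol at B3LYP-D3(BJ)/6-31G(d), 4.4 kcal/mol at PBE0-D3(BJ)/def2-SVP and 11.7 kcal/mol at ωB97M-V/def2-TZVP. Set against the level of the geometry, going from B3LYP-D3(BJ)/def2-SVP to B3LYP/6-31G(d)//B3LYP-D3(BJ)/def2-SVP, in electronic energy in the gas phase, raises the barrier, counted from the separated molecules, by 8.5 kcal/mol. In the second comparison, going from B3LYP-D3(BJ)/def2-SVP to B3LYP-D3(BJ)/6-31G(d)//B3LYP-D3(BJ)/def2-SVP, in electronic energy in the gas phase, moves the barrier, counted from the separated molecules, by 0.3 kcal/mol: the two values count as about the same. The third comparison changes the functional on the same basis set: going from B3LYP-D3(BJ)/def2-SVP to PBE0-D3(BJ)/def2-SVP//B3LYP-D3(BJ)/def2-SVP, in electronic energy in the gas phase, lowers the barrier, counted from the separated molecules, by 1.1 kcal/mol.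

What remains is where the step leads. The two sides have a reaction energy that comes to -31.7 kcal/mol in electronic energy between the separate, relaxed molecules of the two sides at ωB97M-V/def2-TZVP//B3LYP-D3(BJ)/def2-SVP in the gas phase. The blind forecast of -30.0 kcal/mol for the reaction energy in electronic energy between the separate, relaxed molecules of the two sides at ωB97M-V/def2-TZVP//B3LYP-D3(BJ)/def2-SVP in the gas phase came out 1.7 kcal/mol too high, which counts as a hit. The path has a reaction energy that comes to -25.9 kcal/mol in electronic energy between the minima at the two ends of the path at ωB97M-V/def2-TZVP//B3LYP-D3(BJ)/def2-SVP in the gas phase. The same path has a reaction energy that comes to -21.8 kcal/mol in electronic energy between the minima at the two ends of the path at B3LYP-D3(BJ)/def2-SVP in the gas phase.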